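Trace the step `[BH3-:9][NH3+:8].c1ccc(/[N:6]=[CH:3]/c2ccco2)cc1>>[BH2:9][NH2:8].c1ccc([NH:6][CH2:3]c2ccco2)cc1` along its path from the reactant end to the product end, and state where the transition state lies and how the changing bonds run relative to one another.

Two bonds have to be made, H8-N6 and H9-C3, and two have to be broken, H8-N8 and B9-H9. On the left, `[BH3-:9][NH3+:8]` has N8 and B9 bonded to each other: N8 carries H8 and the formal positive charge, and B9 carries H9 and the formal negative charge. In the other partner, `[CH:3](=[N:6]\c1ccccc1)/c1ccco1`, C3 and N6 are joined by a double bond; N6 bears the phenyl ring, and C3 bears the five-membered ring with its oxygen. H8 has to reach N6 and H9 has to reach C3, so C3-N6 drops to a single bond in `c1ccc(NCc2ccco2)cc1`. Both hydrogens come off the same partner, one from N8 and one from B9. What remains of that partner is `[BH2:9][NH2:8]`, with no formal charge on N8 or B9.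

The step drawn here, read from left to right, is a transfer of two hydrogens from an amine borane to an imine.

The level is B3LYP-D3(BJ)/def2-SVP in the gas phase and the energies are given in electronic energy, unless something else is named; a barrier is counted from the complex of the two partners. Bond orders are Wiberg bond orders in the IAO basis.

The atoms to look at are H8, which leaves N8 for N6, and H9, which leaves B9 for C3. In the calculation, at 4% of the stretch of the path in which the bonds change the electronic energy at B3LYP-D3(BJ)/def2-SVP in the gas phase is 6.1 kcal/mol above the complex of the two partners, with H8-N6 at 1.73 Å (bond order 0.12), H9-C3 at 2.11 Å (0.04), H8-N8 at 1.05 Å (0.78), B9-H9 at 1.22 Å (0.92).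

Where does the transition state lie? The transition state lies at 49% of the stretch of the path in which the bonds change, and judged by how far the bond changes have come, the transition state is central. How high is it? The calculation gives a barrier of 16.5 kcal/mol in electronic energy above the complex of the two partners at B3LYP-D3(BJ)/def2-SVP in the gas phase. For the same climb, the figure is a barrier of 20.3 kcal/mol in electronic energy above the complex of the two partners at ωB97M-V/def2-TZVP//B3LYP-D3(BJ)/def2-SVP in the gas phase.

Do the two new bonds, H8-N6 and H9-C3, change together or one after the other? Along the path H8-N6 and H9-C3 change together. Which of the two has come further at the transition state? At the transition state, H8-N6 and H9-C3 are about equally far along. Where on the path are H8-N6 and H9-C3 half changed? H8-N6 is half changed at 52% of the stretch of the path in which the bonds change, and H9-C3 is half changed at 56% of that stretch. And the two bonds that break, H8-N8 and B9-H9? H8-N8 is half changed at 52% of that stretch, and B9-H9 is half changed at 53% of that stretch. The path has a single stage.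

The bonds to look at next are H8-N6 and H9-C3 once more, with H8-N8 and B9-H9 beside them. Next, at 76% of the stretch of the path in which the bonds change the electronic energy at B3LYP-D3(BJ)/def2-SVP in the gas phase is 3.5 kcal/mol below the complex of the two partners, with H8-N6 at 1.03 Å (bond order 0.79), H9-C3 at 1.14 Å (0.78), H8-N8 at 1.69 Å (0.11), B9-H9 at 1.70 Å (0.14).

At 76% of that stretch the path is not yet at its end: the energy there lies 17.5 kcal/mol above the minimum at the product end of the path. The step has a reaction energy in electronic energy between the minima at the two ends of the path at B3LYP-D3(BJ)/def2-SVP in the gas phase that comes to -21.0 kcal/mol.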